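`Fc1c(F)c(F)c([S@@:8]([CH2:1][CH:2]=[CH2:4])=[O:9])c(F)c1F>>Fc1c(F)c(F)c([S:8][O:9][CH2:4][CH:2]=[CH2:1])c(F)c1F`

`COC(=O)c1ccc([S@:8]([CH2:1][CH:2]=[CH2:4])=[O:9])cc1>>COC(=O)c1ccc([S:8][O:9][CH2:4][CH:2]=[CH2:1])cc1`

One class holds both reactions shown: taken from left to right as drawn, either one is a [2,3]-sigmatropic rearrangement of an allylic sulfoxide or selenoxide (the Mislow-Evans type).

The single change between the two structures is the aryl ring on sulfur: the pentafluorophenyl member has a ring with five fluorines on S8, and the 4-(methoxycarbonyl)phenyl member has a benzene ring with a methyl ester para to the carbon bonded to S8. On the left-hand side of each reaction stands an allylic sulfoxide. S8 holds the aryl ring, a double bond to O9 and a single bond to C1. C1 is the methylene end of the allyl chain and is joined to C2, and C2 is double-bonded to the terminal carbon C4. On the right-hand side stands an isomer of that sulfoxide, with sulfur bonded to the aryl ring and to oxygen, and oxygen bonded to the allyl chain. In both members the right-hand side has a new C4-O9 bond, and C1-S8 is gone. C2-C1 rises to a double bond, while C4-C2 and S8-O9 each drop to a single bond. The changed group sits directly on S8 on both sides, and S8 is an atom whose bonds change. In the pentafluorophenyl member, two of the fluorines stand on the ring carbons flanking the one bonded to S8.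

What is compared throughout is the reaction energy at B3LYP-D3(BJ)/def2-SVP in the gas phase; structures are not part of the comparison: reactants and products are those of B3LYP-D3(BJ)/def2-SVP, and so are the harmonic frequencies; reaction energies are ranked with their signs, the more negative being the lower, and not ranked at 1.0 kcal/mol or less apart; one definition serves both members: right-hand side less left-hand side, taken between the reactant and the product, each at its lowest located minimum; in the free energies the temperature is 298.15 K and each molecule is an ideal gas at 1 atm. In electronic energy the pentafluorophenyl member shows a reaction energy of -13.8 kcal/mol, the 4-(methoxycarbonyl)phenyl member one of -10.7 kcal/mol; the pentafluorophenyl member's reaction energy is the lower of the two, by 3.1 kcal/mol. The pentafluorophenyl member has a reaction energy of -13.2 kcal/mol in free energy, the 4-(methoxycarbonyl)phenyl member one of -10.1 kcal/mol, so that the pentafluorophenyl member lies 3.1 kcal/mol lower. The 4-(methoxycarbonyl)phenyl member's reaction energy less the pentafluorophenyl member's equals the energy of an exchange on paper, in which the 4-(methoxycarbonyl)phenyl member's reaction runs forwards and the pentafluorophenyl member's backwards. Between electronic energy and free energy the shifts in reaction energy are +0.6 kcal/mol for the pentafluorophenyl member, +0.6 kcal/mol for the 4-(methoxycarbonyl)phenyl member: the difference stays at +3.1 kcal/mol, the same to the tenth. From 59 reactions of this class 66 pairs were formed and counted: the median shift of a reaction energy is 0.5 kcal/mol in size, the median change of a difference 0.5 kcal/mol; eight in ten differences change by 0.9 kcal/mol or less; a lower member can be named in electronic energy in 39 pairs: in free energy the same member is lower in 33, the other in none, and the call is too close in 6; the pairs counted for the class include this pair. If a pair is a new one of this class, the difference in free energy can be put equal to the one in electronic energy, a rule that is off by 0.9 kcal/mol or less eight times out of ten; of the 39 ranked pairs the ranking survives in 33; single reaction energies are shifted no more than differences in this class: 0.5 kcal/mol against 0.5 kcal/mol in the median; the counts compare one setting with the other and give no verdict on the harmonic treatment. In this pair the difference is the same to the tenth at both settings, within the rule's 0.9 kcal/mol; in electronic energy as in free energy, the lower reaction energy belongs to the pentafluorophenyl member.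

How often such an estimate holds was counted on some computed cases of the class; for further cases it may hold less often.

Oxidised sulfur needs a larger basis than def2-SVP. With the geometries unchanged, a better level, ωB97M-V/def2-TZVP, gives electronic reaction energies of -4.1 kcal/mol for the pentafluorophenyl member and 0.0 kcal/mol for the 4-(methoxycarbonyl)phenyl member. By experiment, the equilibrium between an allylic sulfoxide and its sulfenate usually lies on the side of the sulfoxide.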